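The bonds to be made and broken can be read from the drawn reaction, `C[c:7]1[n:1][n:11][cH:5][n:6][n:10]1.CO[C:9]#[CH:4]>>CO[C:9]1=[CH:4][C@:7]2(C)[N:1]=[N:11][C@H:5]1[N:6]=[N:10]2`.

As drawn, from left to right, this step is a Diels-Alder reaction of an azine with an alkyne.

C7-C4 and C5-C9 are the two new bonds. The azine `C[c:7]1[n:1][n:11][cH:5][n:6][n:10]1` is a six-membered ring of four nitrogens and two carbons, with one methyl group on it. The ring carbon C7 carries that methyl group, and the ring carbon C5 carries a hydrogen. The alkyne `[CH:4]#[C:9]OC` is methoxyacetylene: C9 carries the methoxy group through its oxygen, and C4 carries a hydrogen. No bond is lost outright in this step: what changes in the old bonds is their order. C4-C9, a triple bond in the alkyne, is a double bond in the product `CO[C:9]1=[CH:4][C@:7]2(C)[N:1]=[N:11][C@H:5]1[N:6]=[N:10]2`. In the old ring, C7-N1, C7-N10, N6-C5 and N11-C5 each drop to a single bond, and N1-N11 and N10-N6 each rise to a double bond. The product is bicyclic: C7 and C5 are its two bridgeheads, joined by three bridges of two atoms each, C4-C9, N1-N11 and N10-N6. C7 is bonded to C4, N1, N10 and the methyl carbon; C5 is bonded to C9, N6, N11 and its hydrogen.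

One set of geometries, optimised at B3LYP-D3(BJ)/def2-SVP, serves both levels; the comparison is of electronic energies in the gas phase; each reaction energy is taken between the separate, relaxed molecules of the two sides. At M06-2X/def2-TZVP this step's reaction energy is -45.2 kcal/mol; at ωB97M-V/def2-TZVP it is -48.7 kcal/mol, a shift of -3.5 kcal/mol. Within the class, over 182 counted steps, shifts run from -4.0 kcal/mol to -2.2 kcal/mol in eight cases of ten, with a median of -3.1 kcal/mol; among those counted, this step lies inside that span. For a further step of this class, its reaction energy at M06-2X/def2-TZVP less 3.1 kcal/mol stands for the one at ωB97M-V/def2-TZVP; 0.9 kcal/mol is the margin, as far as that span reaches from the median; the margin tells how well the one level can stand in for the other in this class, not how accurate either is. This step by the rule: -45.2 kcal/mol less 3.1 kcal/mol comes to -48.3 kcal/mol; at ωB97M-V/def2-TZVP the calculation gives -48.7 kcal/mol, 0.4 kcal/mol away, inside the margin; the rule aside, 3.5 kcal/mol separates the value at M06-2X/def2-TZVP from the value at ωB97M-V/def2-TZVP.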